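`C[C:6](=[O:9])[N:2](C)[Si:1](C)(C)C>>C/[C:6]([O:9][Si:1](C)(C)C)=[N:2]\C`

`C[N:2]([CH:6]=[O:9])[Si:1](C)(C)C>>C/[N:2]=[CH:6]/[O:9][Si:1](C)(C)C`

The two reactions drawn here belong to one class: read from left to right, each is a 1,3-shift of a silyl group from nitrogen to oxygen.

Same in both reactions: N2 carries a trimethylsilyl group and a methyl group, and it is bonded to C6, the carbonyl carbon, whose oxygen is O9. Each reactant is an amide with silicon on its nitrogen. The bond changes are shared as well: the Si1-O9 bond forms and the Si1-N2 bond breaks. In the same step, N2-C6 rises to a double bond and C6-O9 drops to a single bond. Only one group differs, the one on C6. The methyl member has a methyl group there, which makes its reactant an acetamide; the hydrogen member has a hydrogen there, which makes its reactant a formamide. That position is next to N2 and O9, the two atoms that exchange Si1. Both products are silyl imidates: the trimethylsilyl group stands on O9, and N2 is left with its methyl group.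

A barrier means, for both members, the height above the reactant at its lowest located minimum; the level B3LYP-D3(BJ)/def2-SVP and the gas phase apply to every barrier here; no structure is optimised anew for the other kind of energy: geometries and harmonic frequencies are those of B3LYP-D3(BJ)/def2-SVP; a gap is called only where it is larger than 1.0 kcal/mol; the free energies are for 298.15 K, each molecule taken as an ideal gas at 1 atm.

In electronic energy one finds a barrier of 17.7 kcal/mol for the methyl member and of 21.4 kcal/mol for the hydrogen member; the methyl member's is the lower by 3.7 kcal/mol.

The barriers in free energy are 17.0 kcal/mol for the methyl member and 21.2 kcal/mol for the hydrogen member; the gap is 4.2 kcal/mol, and the lower barrier is the methyl member's.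

Going from electronic energy to free energy, the barrier of the methyl member moves by -0.7 kcal/mol, that of the hydrogen member by -0.2 kcal/mol; the hydrogen member's barrier less the methyl member's makes a gap of +3.7 kcal/mol before the change and of +4.2 kcal/mol after, a move of 0.5 kcal/mol.

Across 236 counted pairs of 163 reactions in this class, the same change of the kind of energy moves a barrier by 0.6 kcal/mol in the median and a pair's gap by 0.5 kcal/mol, sizes without sign; eight of ten gaps move by 1.2 kcal/mol or less; the order that is called in electronic energy, in 158 pairs, stands in free energy in 127, is turned round in 2 and is too close to call in 29; this pair is among those counted.

When a further pair of the class is taken up, take the gap in electronic energy as the estimate of the gap in free energy, usually to within 1.2 kcal/mol; a barrier by itself moves by 0.6 kcal/mol in the median, more than a gap (0.5 kcal/mol) but less than twice as far; these numbers leave aside how near the harmonic treatment comes to the truth.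

Here the gap moves by 0.5 kcal/mol, which is within the allowance of 1.2 kcal/mol; the pair's order holds: the methyl member has the lower barrier in electronic energy and in free energy.

How often such an estimate holds was counted on some computed cases of the class; for further cases it may hold less often.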